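`C[C:4]1=[CH:8][CH:1]=[CH:9]C1.N#C[C:6]#[C:2]C#N`

How far does the barrier of this step depend on the way it is calculated, and what do I allow for on the next step of its kind?

Look at what sits on the reacting atoms in the drawing: a methyl group on C4 and one cyano group on each of C2 and C6, in `C[C:4]1=[CH:8][CH:1]=[CH:9]C1.N#C[C:6]#[C:2]C#N>>C[C@@:4]12C[C@@H:9]([CH:1]=[CH:8]1)[C:2](C#N)=[C:6]2C#N`.

The step drawn here, read from left to right, is a Diels-Alder reaction with an alkyne as the dienophile.

Take the diene, `C[C:4]1=[CH:8][CH:1]=[CH:9]C1`, which is a five-membered carbon ring. Its two double bonds are C4-C8 and C1-C9, and the single bond C8-C1 joins them. The fifth ring atom carries no label: it is a methylene carbon, bonded to both C4 and C9, and none of its bonds changes in this step. C4 is one end of the diene and bears the methyl group; C9 is the other end and bears one hydrogen. C8 and C1, the inner carbons, each bear one hydrogen too.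

The alkyne, `N#C[C:6]#[C:2]C#N`, has the triple bond C6-C2 at its centre. C6 and C2 each bear a cyano group and nothing else.

Two bonds form in this step. C4-C6 joins the methyl-bearing end of the diene to one alkyne carbon, and C9-C2 joins the hydrogen-bearing end to the other. C4-C8 drops to a single bond, C1-C9 drops to a single bond, and C8-C1 rises to a double bond. C6-C2 drops from a triple bond to a double bond. At the saddle point the reacting atoms form a ring of six atoms.

The product, `C[C@:4]12[CH:8]=[CH:1][C@H:9](C1)[C:2](C#N)=[C:6]2C#N`, holds a new six-membered ring, and the methylene carbon now links C4 and C9 as a one-atom bridge. C4 now bears the methyl group and four carbon neighbours in all, while each cyano group stands on the new double bond between C2 and C6.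

The geometries come from B3LYP-D3(BJ)/def2-SVP; the barriers, electronic energies in the gas phase, count from the separated molecules. 14.2 kcal/mol at B3LYP/def2-SVP, 4.4 kcal/mol at B3LYP-D3(BJ)/def2-SVP: this step's barrier moves by -9.8 kcal/mol between the two. Over 78 steps of the class, computed alike, that change has a median of -8.5 kcal/mol; its middle eight tenths run from -9.8 kcal/mol to -7.3 kcal/mol: this step lies at the lower edge of that span. Add the class's median to a barrier at B3LYP/def2-SVP: in eight of ten or more of these steps the sum lay within 1.3 kcal/mol of the barrier at B3LYP-D3(BJ)/def2-SVP; on a next step of the class allow for as much. This step's own sum, 5.7 kcal/mol, misses its barrier at B3LYP-D3(BJ)/def2-SVP by 1.3 kcal/mol: within the allowance.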